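`C[Si](C)(C)C[C:3]([C-:4](C#N)[N+:8](C)=[CH2:7])=[O:1]>>C[Si](C)(C)C[C:3]1=[C:4](C#N)[N:8](C)[CH2:7][O:1]1`

`C[N+:8](=[CH2:7])[C-:4](C#N)[CH:3]=[O:1]>>C[N:8]1[CH2:7][O:1][CH:3]=[C:4]1C#N`

The two reactions drawn here belong to one class: read from left to right, each is a ring closure of an acyl azomethine ylide to a 4-oxazoline.

One group separates the two reactions: the (trimethylsilyl)methyl member carries a (trimethylsilyl)methyl group on C3, where the hydrogen member carries a hydrogen. The rest of the two drawings is the same. Each reactant is an open-chain ylide. C4 bears the formal negative charge and holds a cyano group. N8 bears the formal positive charge, holds a methyl group and is double-bonded to the methylene carbon C7. C4 also holds the carbonyl carbon C3, which is double-bonded to O1.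

In both reactions O1 joins C7: C7-O1 is the one bond that forms, and no bond breaks. N8-C7 drops to a single bond. C3-O1 drops to a single bond. C4-C3 rises to a double bond.

The changed group stands on C3, directly next to O1, the atom that takes the new bond, and C3 itself shares two of the bonds whose order changes. In the (trimethylsilyl)methyl member a methylene carbon joins C3 to the silicon, which holds three methyl groups.

Each product has a five-membered ring and no formal charges. The ring runs O1, C3, C4, N8, C7, with the cyano group on C4 and the varied group on C3.

Two barriers that lie 1.0 kcal/mol or less apart count as too close to call; one set of geometries, from B3LYP-D3(BJ)/def2-SVP, serves both levels; the zero of both barriers is the reactant at its lowest located minimum; electronic energy and the gas phase apply to every barrier here.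

For the (trimethylsilyl)methyl member the barrier at M06-2X/def2-TZVP is 10.2 kcal/mol, for the hydrogen member it is 11.3 kcal/mol, a gap of 1.1 kcal/mol with the (trimethylsilyl)methyl member as the lower.

The barriers at ωB97M-V/def2-TZVP are 7.3 kcal/mol for the (trimethylsilyl)methyl member and 8.6 kcal/mol for the hydrogen member; between the two lies a gap of 1.3 kcal/mol, the (trimethylsilyl)methyl member being the lower.

Between M06-2X/def2-TZVP and ωB97M-V/def2-TZVP the two barriers move by -2.9 kcal/mol (the (trimethylsilyl)methyl member) and -2.7 kcal/mol (the hydrogen member); with its sign, as the hydrogen member's barrier less the (trimethylsilyl)methyl member's, the gap reads +1.1 kcal/mol and then +1.3 kcal/mol: a move of 0.2 kcal/mol.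

Taking the counted pairs of the class together, 30 pairs of 33 reactions, a barrier's move has a median size of 2.7 kcal/mol, a gap's move one of 0.1 kcal/mol, and eight of ten gaps move by no more than 0.2 kcal/mol; of the 12 pairs whose gap is called at M06-2X/def2-TZVP, the order at ωB97M-V/def2-TZVP is the same in 12, the reverse in none and too close to call in none; this pair is among those counted.

With a further pair of the class in view, the gap at M06-2X/def2-TZVP stands for the gap at ωB97M-V/def2-TZVP, give or take 0.2 kcal/mol in eight cases of ten; against a gap's 0.1 kcal/mol, a barrier's own median move is 2.7 kcal/mol: twice as much or more; these numbers are on the change of level alone, not on how true either level is.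

With 0.2 kcal/mol, the move of this pair's gap lies within the allowance of 0.2 kcal/mol; and the order stands: the lower barrier is the (trimethylsilyl)methyl member's at M06-2X/def2-TZVP and at ωB97M-V/def2-TZVP.

How often such an estimate holds was counted on some computed cases of the class; for further cases it may hold less often.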